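Student: In `C=[C:1](N)[C:4](=C)C.N[NH2:8]>>C=[C:4](C)[NH:8]N.C=[CH:1]N`, which bonds have to be made and broken, and what does each molecule bring to them?

Tutor: C1-H8 forms and C4-N8 forms, while N8-H8 breaks and C1-C4 breaks. The bonds that change in this step: a carbon-hydrogen bond forms, a carbon-nitrogen bond forms, a carbon-carbon bond breaks and a hydrogen-nitrogen bond breaks; the members of its class, steps that start from two molecules, drawn from a public data set and recomputed here, share this pattern. Of a structure only the changing bonds, and which of them have an atom in common, decide on membership; 10 non-hydrogen atoms is the largest member's size.

Take the molecules one at a time. The carbon partner, `C=[C:4](C)[C:1](=C)N`, is a diene with a chain of four carbons, and both of its double bonds end in a methylene group. C1 and C4 are the two inner carbons of that chain, and the single bond between them is the one that breaks. C1 carries an amino group beside its methylene group, and C4 carries a methyl group beside its methylene group. Neither of these two carbons bears a hydrogen in the diene. The nitrogen partner, `N[NH2:8]`, is hydrazine: N8 is bonded to the neighbouring nitrogen and to two hydrogens, and H8 is one of those two hydrogens.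

At the saddle point the reacting atoms C1, C4, N8 and H8 form a ring of four atoms.

The step gives two molecules. In vinylamine, `C=[CH:1]N`, the new bond is C1-H8, and C1 now bears the former H8, its amino group and its methylene group. In `C=[C:4](C)[NH:8]N` the new bond is C4-N8, and C4 now bears N8, its methyl group and its methylene group.

The two barriers told here count from the separated molecules; in this class two molecules meet at the saddle point; all at B3LYP-D3(BJ)/def2-SVP, geometries and harmonic frequencies too, as ideal gases at 298.15 K and 1 atm each. A Gibbs free energy of activation adds to the electronic barrier the changes in zero-point energy, thermal enthalpy and, times minus the temperature, entropy. The electronic barrier of this step, 67.5 kcal/mol, becomes 78.0 kcal/mol in free energy: the correction amounts to +10.5 kcal/mol. At the saddle point the two partners travel and tumble as one body; the free motion that is lost shows in the entropy term, +11.7 kcal/mol by itself. Among 88 steps of this class the correction runs from +8.3 kcal/mol to +11.2 kcal/mol in four cases of five, with +9.7 kcal/mol as its median; the step told here lies inside that range. On a further step of the class add 9.7 kcal/mol to the electronic barrier and keep a margin of 1.5 kcal/mol: that held in at least four of five counted steps. Tried on this step: 67.5 kcal/mol and 9.7 kcal/mol add up to 77.2 kcal/mol; the calculation gives 78.0 kcal/mol: 0.8 kcal/mol off, inside the margin.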